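The bonds to be made and broken are read off the step as drawn, `C(N1/C(N([C:7]([O:1][C:4]([CH3:3])(C)C)=[O:2])C[C@@H]2CCC[C@@H]21)=C/[N+]([O-])=O)c1cnccc1>>[CH2:3]=[C:4](C)C.N1(Cc2cccnc2)[C@@H]2[C@H](CN([C:7]([OH:2])=[O:1])/C1=C\[N+]([O-])=O)CCC2`: O2-H3 forms, while C4-O1 and C3-H3 break. The reaction is a loss of isobutene from a tert-butyl carbamate. C4 carries O1 and three methyl groups, and C3 is the carbon of one of these methyl groups, with H3 among its hydrogens. O1 links C4 to C7, the carbonyl carbon, and O2 is the carbonyl oxygen of the reactant. H3 leaves C3 and is bonded to O2 in the product. At C7 the two oxygens exchange roles: C7-O2 becomes single and O1-C7 becomes double, while C4-C3 turns into a double bond in the alkene. The third substituent on C7 is a nitrogen. That nitrogen belongs to a six-membered ring fused to a five-membered carbocycle; the six-membered ring also holds a second nitrogen bearing a pyridylmethyl group and a carbon with an exocyclic double bond to a carbon bearing a nitro group. No bond of this ring system changes as drawn.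

What do the three bonds look like at the transition state, and what does the step cost? The calculated geometry has C4-O1 measuring 1.47 Å in the path's first minimum and C3-H3 at 1.09 Å at the path's start. The bond that forms has its reference in O2-H3 at 0.98 Å at the product end of the path. How long are the three bonds at the transition state? The saddle point shows 1.44 Å for O2-H3 and 2.32 Å for C4-O1 and 1.24 Å for C3-H3. GFN2-xTB supplied the bond orders, of Wiberg's kind. How far has each of the three bonds changed there? The two bonds at H3 carry a C3-H3 bond order of 0.55 at the saddle and an O2-H3 bond order of 0.25. The breaking carbon-oxygen bond comes with a C4-O1 bond order of 0.12. And what of the three bonds whose order differs between the two drawn sides? At C7 the calculation yields a C7-O2 bond order of 1.38 and an O1-C7 bond order of 1.52, and the alkene carbons show a C4-C3 bond order of 1.38.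

What does the step cost, and how do the two sides compare? The energies and coordinates stem from a neural network potential named OrbMol v2. The potential was built to copy ωB97M-V in def2-TZVPD. Every electronic energy carries a correction from a small network taught on related steps at the potential's target DFT level. Counting starts at the reactant-side minimum, with gas-phase free energy (Grimme's treatment of low modes, at 298 K and 1 atm). This step has a 34.0 kcal/mol barrier. For the balance between the two sides, the computation shows a reaction energy that comes to 11.0 kcal/mol from one end of the path to the other, with the products together as one complex. The path started from one initial conformer. The thermal terms come from the uncorrected potential.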